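`C[N-:9][N+:5]#[C:7]C(F)(F)F.C[C:8](C)=[CH:3]C(=O)C(F)(F)F`

The question: what does the group on C3 do to the barrier and the transition state of the ring closure `C[N-:9][N+:5]#[C:7]C(F)(F)F.C[C:8](C)=[CH:3]C(=O)C(F)(F)F>>C[N:9]1[N:5]=[C:7](C(F)(F)F)[C@H:3](C(=O)C(F)(F)F)[C:8]1(C)C` when the trifluoroacetyl group drawn there gives way to the methoxymethyl group of `COCC=C(C)C`?

As drawn, C7 of `C[N-:9][N+:5]#[C:7]C(F)(F)F` carries a trifluoromethyl group and N9 carries a methyl group. In both alkenes C8 carries two methyl groups. The change sits on C3, an atom that gains a bond. In the trifluoroacetyl member C3 carries a ketone carbonyl directly, and in the methoxymethyl member a methylene group stands between C3 and the ether oxygen. Two bonds form, C7-C3 and N9-C8, and they close a five-membered ring.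

The forecaster reasoned that the ether oxygen in the methoxymethyl chain would neither conjugate with the double bond nor polarize it strongly. The forecaster expected that the ketone on C3 would pull the empty orbital of the alkene down sharply and that the occupied orbital of the dipole would then interact with it far more effectively. The forecaster concluded that the trifluoroacetyl member should have the lower barrier, and it guessed the size of the gap as well.

Here the level is ωB97M-V/def2-TZVP//B3LYP-D3(BJ)/def2-SVP in the gas phase, energies are told in electronic energy and a barrier is measured from the separated molecules, save where something else is named. On the two barriers, the blind forecast that the trifluoroacetyl member would have the lower barrier holds: the barrier in electronic energy above the separated molecules at ωB97M-V/def2-TZVP//B3LYP-D3(BJ)/def2-SVP in the gas phase for the trifluoroacetyl member, 5.5 kcal/mol, is lower than that for the methoxymethyl member, 7.0 kcal/mol. The blind forecast of 4.0 kcal/mol for the gap by which the trifluoroacetyl member would lie below the other, both barriers taken in electronic energy above the separated molecules at ωB97M-V/def2-TZVP//B3LYP-D3(BJ)/def2-SVP in the gas phase, came out 2.5 kcal/mol too large. In the calculation, the barrier in electronic energy above the separated molecules at ωB97M-V/def2-TZVP//B3LYP-D3(BJ)/def2-SVP in the gas phase of the trifluoroacetyl member lies 1.5 kcal/mol below that of the methoxymethyl member.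

Now the transition states, one bond at a time. Take C7-C3, the new bond at the atom that bears the change. C7-C3 at the transition state of the methoxymethyl member, 2.32 Å, is shorter than that bond at the transition state of the trifluoroacetyl member, 2.38 Å. By bond order is meant the Wiberg bond order in the IAO basis, at B3LYP-D3(BJ)/def2-SVP; on that measure, the share of its change in bond order that C7-C3 has made at the transition state of the methoxymethyl member, 23%, and that at the transition state of the trifluoroacetyl member, 22%, are about the same.

The other new bond is N9-C8, at the carbon with the two methyl groups. N9-C8 at the transition state of the methoxymethyl member, 2.56 Å, is longer than that bond at the transition state of the trifluoroacetyl member, 2.27 Å, and the share of its change in bond order that N9-C8 has made at the transition state of the methoxymethyl member, 17%, is smaller than that at the transition state of the trifluoroacetyl member, 27%. Within the trifluoroacetyl member, at the transition state of the trifluoroacetyl member, N9-C8 and C7-C3 are about equally far along. For the position on the path, the transition state is early in both members.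

The step ends in the ring `CN1N=C(C(F)(F)F)[C@H](C(=O)C(F)(F)F)C1(C)C` for the trifluoroacetyl member and in `COC[C@@H]1C(C(F)(F)F)=NN(C)C1(C)C` for the methoxymethyl member. For the energy of that ring closure, the reaction energy in electronic energy between the separate, relaxed molecules of the two sides at ωB97M-V/def2-TZVP//B3LYP-D3(BJ)/def2-SVP in the gas phase for the trifluoroacetyl member, -67.2 kcal/mol, is higher than that for the methoxymethyl member, -76.6 kcal/mol. Then the barriers at the geometry's method: the barrier in electronic energy above the separated molecules at B3LYP-D3(BJ)/def2-SVP in the gas phase for the methoxymethyl member, 0.6 kcal/mol, is higher than that for the trifluoroacetyl member, -0.5 kcal/mol.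

Does a bond length at the transition state go along with the barrier in this pair?

In this pair the lower barrier in electronic energy above the separated molecules at ωB97M-V/def2-TZVP//B3LYP-D3(BJ)/def2-SVP in the gas phase goes with the shorter N9-C8 distance at the transition state.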